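We begin at the reactant end of the path, with both molecules intact on the board and every bond as drawn on the left of this scheme: `Clc1ccc([N:7]=[N+:3]=[N-:9])cc1.CC(C)[C:1]#[C:8]C>>CC(C)[c:1]1[n:7](-c2ccc(Cl)cc2)[n:3][n:9][c:8]1C`. As drawn, from left to right, this step is a 1,3-dipolar cycloaddition of an azide to an alkyne.

Let us read the left side atom by atom. In the azide, N7 carries the aromatic ring, with chlorine para to it; N3, in the middle of the chain, holds a formal positive charge, and N9, at the tip, holds a formal negative charge. In the alkyne, C1 carries an isopropyl group, C8 carries a methyl group, and C1-C8 is the triple bond between them.

Now the right side. The drawing holds a ring of five atoms, running C1, N7, N3, N9, C8 and back to C1. Two bonds form to close it, N7-C1 and N9-C8, and nothing leaves the molecule: every atom on the left is present on the right. The chlorophenyl group stays on N7 and the isopropyl group stays on C1, so those two substituents end up on neighbouring ring atoms. The methyl group stays on C8, which is now bonded to N9.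

Two conventions go on the board now, ahead of any number. The setting, unless another is named: electronic energy, B3LYP-D3(BJ)/def2-SVP, the gas phase, with a barrier measured from the complex of the two partners. Charges are IAO charges and bond orders are Wiberg bond orders in the IAO basis.

We put a finger on the two pairs that have to meet, N7 with C1 and N9 with C8. 4% of the way along the stretch of the path in which the bonds change, the electronic energy at B3LYP-D3(BJ)/def2-SVP in the gas phase lies 16.8 kcal/mol above the complex of the two partners; N7-C1 measures 2.51 Å (bond order 0.07), N9-C8 measures 2.44 Å (0.09).

Next we turn to the pass itself. Where does the transition state lie? The transition state lies at 27% of the stretch of the path in which the bonds change. How high does it stand? The calculation gives a barrier that comes to 22.2 kcal/mol above the complex of the two partners, in electronic energy at B3LYP-D3(BJ)/def2-SVP in the gas phase. Beside it we write a barrier that comes to 26.4 kcal/mol above the complex of the two partners, in electronic energy at ωB97M-V/def2-TZVP//B3LYP-D3(BJ)/def2-SVP in the gas phase. Is this transition state early or late? Early or late is judged here by the bond orders: on average the two forming bonds have come 22% of their way at the transition state (early under 40%, late over 60%), which makes it early; the place on the way, in per cent of the stretch, is a second measure. The path has a single stage.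

We look at N7-C1 and N9-C8 once more, now on the other side of the pass. 76% of the way along the stretch of the path in which the bonds change, the electronic energy at B3LYP-D3(BJ)/def2-SVP in the gas phase lies 18.9 kcal/mol below the complex of the two partners; N7-C1 measures 1.74 Å (bond order 0.90), N9-C8 measures 1.44 Å (1.13). The path goes on beyond the point at 76% of that stretch: the energy there is still 40.7 kcal/mol above the minimum at the product end of the path. The step as a whole has a -59.6 kcal/mol reaction energy between the minima at the two ends of the path, in electronic energy at B3LYP-D3(BJ)/def2-SVP in the gas phase.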